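In the rearrangement `C[C@:7]1([CH:4]=O)[CH:2]=[CH:1][CH:6]=[C:9]1c1ccccc1F>>C[C:7]1=[C:9](c2ccccc2F)[CH:6]=[CH:1][C@@H:2]1[CH:4]=O`, one bond has to be made, C4-C2, and one has to be broken, C4-C7. C4 is the formyl carbon, and it keeps its oxygen and its hydrogen, so the step carries the whole formyl group from one ring atom to another. The reactant ring is a cyclopentadiene of five carbons, running C7, C2, C1, C6, C9 and back to C7. C7 is its one saturated carbon and bears the methyl group and the formyl group. The two double bonds of the reactant are C2-C1 and C6-C9, joined through the single bond C1-C6. C9 carries the ortho-fluorophenyl group, and C1, C2 and C6 each carry one hydrogen. C7 and C2 are direct neighbours in the ring, so C4 moves by one ring position. C2 takes up the new bond to C4 and becomes the saturated carbon, holding its hydrogen and the formyl group. C7 gives up its bond to C4, keeps its methyl group and becomes a doubly bonded ring carbon. The ring bonds answer to this change at both atoms. With C2 saturated, C2-C1 drops to a single bond. C7-C9 rises to a double bond, and C6-C9 drops to a single bond. C1 and C6 are then each left without a double bond, and C1-C6 rises to a double bond. The product is again a cyclopentadiene with a five-membered ring, its double bonds now C7-C9 and C1-C6, joined through C6-C9. No hydrogen changes its carbon, and the aryl group stays on C9. C7 is a stereocentre in the reactant, and C2 is one in the product. How high is the pass between these two cyclopentadienes?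

Each number in a solvent rests on single points at the gas-phase geometries, in electronic energy at B3LYP-D3(BJ)/def2-SVP, and is set against the gas phase; the barrier is counted from the minimum at the reactant end of the path; up to 0.5 kcal/mol counts as about the same. The calculation finds a barrier of 21.5 kcal/mol in the gas phase for the migration of C4 from C7 to C2. The conductor-like model raises the barrier by 0.1 kcal/mol in acetonitrile and leaves it unchanged to the tenth of a kcal/mol in toluene: both count as about the same as in the gas phase. SMD lowers the barrier by 0.3 kcal/mol in acetonitrile and lowers it by 0.2 kcal/mol in toluene: both count as about the same as in the gas phase. Which of the two continuum models is used, the conductor-like one or SMD, moves the barrier by no more than 0.5 kcal/mol for either solvent. By charge is meant the IAO charge. The labelled atoms are the ring carbons C1, C2, C6, C7 and C9 and the formyl carbon C4; at them C4-C2 forms, C4-C7 breaks, C7-C9 and C1-C6 rise to double bonds, and C2-C1 and C6-C9 drop to single bonds. Signs aside, the labelled atoms bear about as much charge at the transition state as at the reactant end of the path. In every 100 steps computed alike whose labelled atoms bear about as much charge, signs aside, at the transition state, acetonitrile in the conductor-like model lowers the barrier in 46, raises it in 18 and leaves it about the same in 36: this step belongs to the 36 with about the same barrier; in SMD acetonitrile leaves this step's barrier about the same.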